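A: The forecaster could see the structures, the bonds that change, the level and the medium. It could see no number of the calculation, neither an energy nor a length.

B: Then put the structures down.

A: `FC(F)(c1ccc(cc1)Oc1c[c:2](=[O:9])[nH:8]c2c([N+]([O-])=O)cccc12)F.C[OH:4]>>c1(C(F)(F)F)ccc(Oc2c3c(c(ccc3)[N+]([O-])=O)[n:8][c:2](c2)[OH:9])cc1.C[OH:4]`

B: What is bonded to what?

A: In the substrate C2 bears O9 as a carbonyl oxygen, and N8 bears H8. In the methanol O4 bears H4. In the products O9 bears the former H4, and O4 bears the former H8.

B: Which bonds change as drawn?

A: Two bonds form, O9-H4 and H8-O4. Two break, N8-H8 and H4-O4. O9-C2, drawn double in the substrate, becomes a single bond in the product.

The step is a proton shift from a nitrogen to the oxygen of the carbonyl group beside it, with methanol carrying the proton.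

B: How did the forecaster reason toward the barrier?

A: It pictured one concerted motion in the gas phase, with no stable ion pair. It reasoned that the methanol bridge should bring the barrier below that of the unassisted shift. It thought the nitro group should make the hydrogen on N8 more acidic. It also thought that the same group might hold H8 in a weak internal contact and raise the barrier a little. It judged that the aryloxy group should make O9 a somewhat better proton acceptor.

B: And the lengths at O4?

A: It reasoned that the carbonyl oxygen should be a good base, so H4 should have moved well away from O4. It expected H8 to stand close to O4, since the acidified nitrogen should give it up readily. The forecaster argued that O4 should regain one bond as it loses the other. It expected roughly balanced partial bonds on methanol, with the incoming proton slightly closer.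

B: Now the calculation. What stands behind its numbers?

A: The coordinates and energies stem from a neural network potential, OrbMol v2. The potential approximates ωB97M-V/def2-TZVPD. Every electronic energy includes a correction from a small network trained on similar steps at the potential's target DFT level. The zero is the two partners' complex, in gas-phase free energy (1 atm, 298 K, low modes after Grimme).

B: How high is the step?

A: This step has a barrier of 11.8 kcal/mol. The blind guess of 13.0 kcal/mol for the barrier proved 1.2 kcal/mol too high. The start is one located arrangement of the partners, in one conformer, which need not be the lowest.

B: And the products?

A: On that side the calculation shows a reaction energy that comes to 3.0 kcal/mol from one end of the path to the other, with the products together as one complex.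

B: What do the bonds look like at the transition state?

A: Wiberg bond orders were taken from GFN2-xTB. Around the ring, the saddle point has O9-C2 with a bond order of 1.42 in the transition state, O9-H4 with a bond order of 0.26 and N8-H8 with a bond order of 0.28. At O4 the same picture has H8-O4 with a bond order of 0.56 and H4-O4 with a bond order of 0.57.

B: Now the distances on the ring side.

A: The reactants have N8-H8 at 1.02 Å at the path's start, and the saddle point has an N8-H8 length of 1.41 Å at the transition state. For O9 the saddle point has an O9-H4 distance of 1.36 Å at the saddle, and the products have O9-H4 of length 1.00 Å at the path's end.

B: And the former H8 on O4?

A: The products have H8-O4 measuring 0.97 Å at the path's end, and the saddle point has H8-O4 of length 1.12 Å in the transition state. The guess of 1.20 Å for H8-O4 turned out 0.08 Å too long.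

B: And H4 on O4?

A: The reactants have H4-O4 at 0.97 Å at the reactant end, and the saddle point has H4-O4 of length 1.10 Å at the transition state. The forecast of 1.30 Å for H4-O4 ended up 0.20 Å too long. Thermal terms stem from the potential without the correction.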